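I read the drawing before anything else: `[C@H]1(O)C[C@@H](O[C@@]1(CO)[C:4]#[CH:3])n1c2c(c(=O)[nH]c(N)n2)nc1.c1c(ccc(c1)F)C[N:8]=[N+:1]=[N-:2]>>c1cc(F)ccc1C[n:8]1[n:1][n:2][c:4]([C@@]2(O[C@@H](n3c4c(c(=O)[nH]c(N)n4)nc3)C[C@@H]2O)CO)[cH:3]1`.

C3 is the terminal alkyne carbon and carries one hydrogen. C4 is its partner in the triple bond, and it sits on the quaternary sugar carbon. That sugar carbon also bears the hydroxymethyl group and the ring oxygen. The nucleobase stands on the next carbon past that ring oxygen. On the azide, N8 carries the methylene of the fluorobenzyl group. N1 is the central nitrogen, with the positive formal charge. N2 is the terminal nitrogen, with the negative formal charge. In the product, C3-N8 and C4-N2 are new bonds, and C3, C4, N8, N1 and N2 make up the triazole ring.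

Read left to right, the step is a cycloaddition of an azide to a terminal alkyne that gives the 1,4-triazole.

Now I ask what the structures suggest. The forecaster saw the drawings, the bonds that change, the method and the questions, but no number. The forecaster reasoned that the alkyne had no conjugating acceptor and would not be strongly activated. The forecaster expected only slight help from the ring oxygen and the hydroxymethyl group. The forecaster reasoned that most of the barrier would be the cost of bending azide and alkyne. The fluorine of the fluorobenzyl group was thought to be too remote to matter much. The forecaster judged that simple alkyl partners would give a barrier close to this one. The forecaster expected some contact between the partners to be lost on aligning them, and that loss would add a small amount.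

For the geometry, the two forming bonds should differ mildly at the transition state. Azide additions should favour the bond to the substituted nitrogen, so C3-N8 should be the shorter one. The forecaster reasoned that the terminal carbon C3 would be easier to reach than C4 on its quaternary centre. The neural network potential OrbMol v2 yielded both energies and geometries. The potential stands in for ωB97M-V/def2-TZVPD. Geometries and energies both carry a correction from a small network taught on like steps at the potential's target DFT level.

Enough from the drawing. I go to the transition state and measure the two forming bonds. C3-N8 at the saddle, 2.11 Å, is shorter than C4-N2, 2.20 Å. The blind forecast of 2.13 Å for C3-N8 in the transition state was 0.02 Å too long. For the bond on the sugar side, the guess of 2.26 Å for C4-N2 lay 0.06 Å too long.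

I want a yardstick for those lengths. The two new bonds come to a C3-N8 distance of 1.35 Å in the path's last minimum and a C4-N2 distance of 1.36 Å at the path's end.

Distances alone leave me short of the electrons, so I turn to bond orders. GFN2-xTB gave both the charges and the Wiberg bond orders. At the transition state I find a bond order of 0.26 for C3-N8 in the transition state and a bond order of 0.24 for C4-N2. Inside the two partners I read a bond order of 2.59 for C3-C4, a bond order of 1.48 for N8-N1 and a bond order of 2.09 for N1-N2.

Now I ask how high the step stands. The measure is gas-phase electronic energy, from the complex of the two partners. The climb comes out as a barrier of 22.7 kcal/mol. The blind forecast of 23.0 kcal/mol for the barrier lay 0.3 kcal/mol too high. Just one starting arrangement and conformer of the partners was followed.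

One question remains: where does the step land? The product side comes with an energy of reaction of -72.7 kcal/mol between the two end minima. The drawing leaves out a hydrogen bond from a hydroxyl hydrogen to N2, present at the end.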